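`C[C:7](=[O:4])[N:6](C(F)F)[Si:1](C)(C)C>>C/[C:7]([O:4][Si:1](C)(C)C)=[N:6]\C(F)F`

`C[C:7](=[O:4])[N:6](C(F)(F)F)[Si:1](C)(C)C>>C/[C:7]([O:4][Si:1](C)(C)C)=[N:6]\C(F)(F)F`

The two reactions drawn here belong to one class: read from left to right, each is a 1,3-shift of a silyl group from nitrogen to oxygen.

One group separates the two structures: the difluoromethyl member carries a difluoromethyl group at N6, and the trifluoromethyl member carries a trifluoromethyl group at the same atom. The first of these groups has two fluorine atoms and one hydrogen on its carbon, the second has three fluorine atoms. Everything else in the two reactants is identical. Each is an amide of acetic acid: the carbonyl carbon C7 bears a methyl group, a double bond to O4 and a single bond to N6. N6 is tertiary, bonded to C7, to the fluorinated carbon and to Si1, the silicon of a trimethylsilyl group. In each reaction the Si1-O4 bond forms and the Si1-N6 bond breaks. As drawn, the N6-C7 bond rises to a double bond and the C7-O4 bond drops to a single bond. The varied group is attached directly to N6, an atom that gives up its bond to silicon; its own carbon and fluorine atoms carry no bond that forms or breaks. Each product is a silyl imidate: C7 keeps its methyl group, holds O4 by a single bond, with the trimethylsilyl group on O4, and is doubly bonded to N6, which bears the fluorinated group.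

For either member a barrier is the height above the reactant at its lowest located minimum; one set of geometries, from B3LYP-D3(BJ)/def2-SVP, serves both levels; electronic energy and the gas phase apply to every barrier here; a gap is called only where it is larger than 1.0 kcal/mol.

For the difluoromethyl member the barrier at B3LYP-D3(BJ)/def2-SVP is 18.3 kcal/mol, for the trifluoromethyl member it is 15.3 kcal/mol: the trifluoromethyl member has the lower barrier, by 3.0 kcal/mol.

At B3LYP-D3(BJ)/def2-TZVP the calculation gives 17.4 kcal/mol for the difluoromethyl member and 14.4 kcal/mol for the trifluoromethyl member; the trifluoromethyl member's is the lower by 3.0 kcal/mol.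

The barriers move by -0.9 kcal/mol for the difluoromethyl member and by -0.9 kcal/mol for the trifluoromethyl member between B3LYP-D3(BJ)/def2-SVP and B3LYP-D3(BJ)/def2-TZVP: taken as the trifluoromethyl member's barrier less the difluoromethyl member's, the gap is -3.0 kcal/mol before the change and after, the same to the tenth.

Over 244 counted pairs, made of 171 reactions of this class, the sizes of the moves have these medians: 0.5 kcal/mol for a barrier, 0.2 kcal/mol for a gap; for eight of ten gaps the move is 0.4 kcal/mol or less; 162 of the pairs have a gap that is called at B3LYP-D3(BJ)/def2-SVP: at B3LYP-D3(BJ)/def2-TZVP the order is kept in 150 of these, turned round in none and too close to call in 12; this pair is among those counted.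

For a further pair of this class, the gap at B3LYP-D3(BJ)/def2-SVP carries over to B3LYP-D3(BJ)/def2-TZVP as it is, within 0.4 kcal/mol in eight cases of ten; the barriers themselves move at least twice as far: 0.5 kcal/mol in the median against 0.2 kcal/mol; these numbers are on the change of level alone, not on how true either level is.

The gap of this pair moves by 0.0 kcal/mol, which lies within the 0.4 kcal/mol that covers eight cases of ten; the trifluoromethyl member has the lower barrier at B3LYP-D3(BJ)/def2-SVP and at B3LYP-D3(BJ)/def2-TZVP alike: the order holds.

How often such an estimate holds was counted on some computed cases of the class; for further cases it may hold less often.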